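Student: I have a nitrile sulfide and a simple alkene in front of me. What happens when the two react, and how high is the barrier?

Tutor: Let us begin at the reactant end, with every bond as drawn in the starting structures. Here is the whole step, with labels on the reacting atoms: `COCc1cccc([C:5]#[N+:2][S-:7])c1.C[CH:3]=[CH2:9]>>COCc1cccc([C:5]2=[N:2][S:7][C@H:3](C)[CH2:9]2)c1`. As drawn, from left to right, this step is a 1,3-dipolar cycloaddition of a nitrile sulfide to an alkene.

Take the left-hand partner first, `COCc1cccc([C:5]#[N+:2][S-:7])c1`. Its reacting part is a chain of three atoms, C5, N2 and S7. C5 is triple-bonded to N2, N2 carries a positive formal charge and S7 a negative one, and C5 also holds a benzene ring. That ring bears a methoxymethyl group in the meta position, and this group takes no part in the bond changes as drawn. The other partner, `[CH2:9]=[CH:3]C`, has its double bond between C3 and C9; C3 bears the methyl group and C9 is the methylene end.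

Now read across the arrow to `COCc1cccc([C:5]2=[N:2][S:7][C@H:3](C)[CH2:9]2)c1`. Two bonds form: C5-C9 and S7-C3. With them, C5, N2, S7, C3 and C9 make a five-membered ring. In that ring C5-N2 is drawn as a double bond and C9-C3 drops to a single bond. N2 and S7 carry no formal charges in the product as drawn. C3 now holds S7 beside its methyl group, and C5 holds C9 beside the benzene ring.

Two conventions for the numbers. The level is B3LYP-D3(BJ)/def2-SVP in the gas phase and the energies are given in electronic energy, unless something else is named; a barrier is counted from the complex of the two partners. By bond order is meant the Wiberg bond order in the IAO basis, by charge the IAO charge.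

Where does the transition state lie? The transition state comes at 35% of the stretch of the path in which the bonds change. Look at C5-C9 and S7-C3 there: at 35% of the stretch of the path in which the bonds change the electronic energy at B3LYP-D3(BJ)/def2-SVP in the gas phase is 11.4 kcal/mol above the complex of the two partners, with C5-C9 at 2.25 Å (bond order 0.28), S7-C3 at 2.81 Å (0.23). Judged by how far the bond changes have come, the transition state is early.

How high is that barrier? The calculation gives an 11.4 kcal/mol barrier in electronic energy above the complex of the two partners at B3LYP-D3(BJ)/def2-SVP in the gas phase. Beside it stands a 14.5 kcal/mol barrier in electronic energy above the complex of the two partners at ωB97M-V/def2-TZVP//B3LYP-D3(BJ)/def2-SVP in the gas phase. The path runs in one stage.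

Then look at C5-C9 and S7-C3 once again: at 76% of the stretch of the path in which the bonds change the electronic energy at B3LYP-D3(BJ)/def2-SVP in the gas phase is 12.3 kcal/mol below the complex of the two partners, with C5-C9 at 1.66 Å (bond order 0.89), S7-C3 at 2.42 Å (0.72).

Note that the point at 76% of that stretch is not the path's end: its energy stands 26.4 kcal/mol above the minimum at the product end of the path. The step has a reaction energy of -38.7 kcal/mol in electronic energy between the minima at the two ends of the path at B3LYP-D3(BJ)/def2-SVP in the gas phase. This step's reaction energy is better taken from ωB97M-V/def2-TZVP, which on the same geometries gives -47.7 kcal/mol.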